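The tert-butyl member: `CC(C)(C)[C:5]#[N+:8][CH-:10][CH:9]=[C:3](C)[CH3:4]>>CC(C)(C)/[CH:5]=[N:8]/[CH:10]=[CH:9]\[C:3](C)=[CH2:4]`. The cyano member: `C[C:3]([CH3:4])=[CH:9][CH-:10][N+:8]#[C:5]C#N>>C[C:3](=[CH2:4])/[CH:9]=[CH:10]\[N:8]=[CH:5]\C#N`. The two reactions shown share their class: either one, taken from left to right as drawn, is a [1,6] shift of hydrogen from a methyl group, cis to the dipole on the far carbon of the vinyl group, to the nitrile carbon of a C-vinyl nitrile ylide, giving a 2-azatriene.

C5 carries a tert-butyl group in the tert-butyl member and a cyano group in the cyano member, and that is the single change between the two structures. On the left-hand side of each reaction stands the nitrile ylide: C5 is triple-bonded to N8, N8 bears a formal positive charge, C10 bears a formal negative charge, and C9 links C10 to C3 through a double bond between C9 and C3. C4 is a methyl carbon on C3, and H4 is one of its hydrogens. On the right-hand side of each reaction stands the azatriene, a neutral molecule. The bond changes are the same in both members. The H4-C5 bond forms and the H4-C4 bond breaks. C4-C3 rises to a double bond, which makes C4 a methylene end. C9-C10 rises to a double bond, and C3-C9 drops to a single bond. The triple bond joining C5 and N8 appears as a double bond. On both sides, the tert-butyl group and the cyano group are bonded directly to C5, an atom whose bonds change: the carbon that gains H4.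

Reaction energies are ranked with their signs, the more negative being the lower, and not ranked at 1.0 kcal/mol or less apart; only the level changes; the reaction energies stay electronic and in the gas phase; the structures of reactants and products were optimised once, at B3LYP-D3(BJ)/def2-SVP, and both levels use them; right-hand side less left-hand side, taken between the reactant and the product, each at its lowest located minimum: that is either member's reaction energy. At M06-2X/def2-TZVP the reaction energy of the tert-butyl member is -25.3 kcal/mol and that of the cyano member -24.0 kcal/mol, so that the tert-butyl member lies 1.3 kcal/mol lower. Taken at ωB97M-V/def2-TZVP, the reaction energy is -26.8 kcal/mol in the tert-butyl member's case and -24.8 kcal/mol in the cyano member's: the tert-butyl member is lower in reaction energy by 2.0 kcal/mol. Subtracting the tert-butyl member's reaction energy from the cyano member's gives the energy of a formal exchange: the cyano member's reaction forwards, the tert-butyl member's backwards. The tert-butyl member's reaction energy shifts by -1.5 kcal/mol between M06-2X/def2-TZVP and ωB97M-V/def2-TZVP; the cyano member's shifts by -0.8 kcal/mol: the difference goes from +1.3 kcal/mol to +2.0 kcal/mol, a change of 0.7 kcal/mol. For 123 counted pairs from 113 reactions of the class, signs aside, the median is 1.0 kcal/mol for a reaction energy's shift and 0.4 kcal/mol for a difference's change, and 0.6 kcal/mol bounds the change in eight pairs out of ten; ranking is possible at M06-2X/def2-TZVP for 85 pairs: at ωB97M-V/def2-TZVP the ranking comes out the same in 70, opposite in none, too close to call in 15; the pairs counted for the class include this pair. For one more pair from the class, no correction is applied: the difference at M06-2X/def2-TZVP is taken over at ωB97M-V/def2-TZVP, and eight times out of ten that misses by 0.6 kcal/mol or less; in 70 of the 85 ranked pairs the lower member stays the same; single reaction energies are shifted at least twice as much, 1.0 kcal/mol against 0.4 kcal/mol in the median; the counts compare one setting with the other and give no verdict on either level. For this pair the rule is off by 0.7 kcal/mol, a miss outside the 0.6 kcal/mol that covers eight pairs in ten; the ranking is the same both times: the tert-butyl member lies lower at M06-2X/def2-TZVP and at ωB97M-V/def2-TZVP.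

How often such an estimate holds was counted on some computed cases of the class; for further cases it may hold less often.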